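Note to self, reading the groups off `CO[C@@:8]12[CH:6]=[CH:2][C@@H:7]([CH2:9][CH2:4]1)[C:10]([N+](=O)[O-])=[C:3]2C(F)(F)F>>CO[c:8]1[cH:6][cH:2][cH:7][c:10]([N+](=O)[O-])[c:3]1C(F)(F)F.[CH2:9]=[CH2:4]`: C8 carries a methoxy group and is also bonded to C6, C3 and C4, while C7 carries one hydrogen and is also bonded to C2, C10 and C9. Next to C8, C3 carries the trifluoromethyl group; next to C7, C10 carries the nitro group, and C3 and C10 share a double bond.

The step drawn here, read from left to right, is a retro-Diels-Alder loss of an alkene from a bicyclooctadiene to an arene.

The left side is one molecule, a bicyclic diene with C8 and C7 as its bridgeheads. Three bridges run between them: C6 and C2, joined by a double bond; C3 and C10; and the saturated pair C4 and C9, two methylene carbons.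

The right side is two molecules. One is the arene, a six-membered ring of C8, C6, C2, C7, C10 and C3, with its three substituents on neighbouring carbons and the trifluoromethyl group in the middle position. C6, C2 and C7 each carry one hydrogen. The other molecule is ethene, made of C4 and C9.

Two bonds are gone on the product side: C8-C4 breaks and C7-C9 breaks. No pair of atoms that is apart on the left is bonded on the right. C9-C4 rises to a double bond. C8-C6, C8-C3, C2-C7 and C7-C10, drawn single on the left, are ring bonds of the arene on the right, and C6-C2 and C10-C3, drawn double on the left, are ring bonds of it too. C8 and C7 are drawn as stereocentres on the left, and the flat drawing of the arene has none.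

Only the level of the energy changes: the geometries are those of B3LYP-D3(BJ)/def2-SVP; the energies are electronic, in the gas phase; a reaction energy is the difference between the separate, relaxed molecules of the two sides.

From B3LYP-D3(BJ)/def2-SVP to B3LYP-D3(BJ)/def2-TZVP this step's reaction energy goes from -1.4 kcal/mol to -8.2 kcal/mol; that is a shift of -6.8 kcal/mol.

Within the class, over 149 counted steps, the median shift is -6.1 kcal/mol, with eight of ten between -6.6 kcal/mol and -5.8 kcal/mol; this step, one of those counted, lies under that span.

As to a further step of the class, the class's rule gives its reaction energy at B3LYP-D3(BJ)/def2-TZVP as the one at B3LYP-D3(BJ)/def2-SVP less 6.1 kcal/mol; the margin is 0.5 kcal/mol, as far as that span reaches from the median; such a margin covers the move from one level to the other and says nothing of the error left at the second.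

Worked on this step, -1.4 kcal/mol less 6.1 kcal/mol makes -7.5 kcal/mol, where B3LYP-D3(BJ)/def2-TZVP gives -8.2 kcal/mol, 0.7 kcal/mol away, outside the margin. With the geometries unchanged, a better level, ωB97M-V/def2-TZVP, gives this step a reaction energy of +2.4 kcal/mol. Whether the step is uphill or downhill therefore depends on the level.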